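In the reaction `[C-:2]#[O+:1].C[NH:5][C:3]#N>>C[NH:5][C:2](=[O:1])[C:3]#N`, C2-C3 forms, N5-C2 forms and N5-C3 breaks. What changes in this step is this: a carbon-carbon bond forms, a carbon-nitrogen bond forms, a carbon-nitrogen bond breaks and a carbon-oxygen triple bond becomes a double bond; the class of this step holds steps that start from two molecules, taken from a public data set and computed anew, that share one pattern of such changes with it. Membership goes by the changing bonds and by which of them share an atom, not by what else the molecules bear; the largest member has 10 non-hydrogen atoms. Carbon monoxide brings just two atoms to the step: C2 carries the formal negative charge and O1 the formal positive charge. The other molecule is methylcyanamide, an open chain of four non-hydrogen atoms. N5 bears a methyl group and one hydrogen, and it is joined to C3, the carbon of the cyano group. C3 carries a triple bond to an unlabelled nitrogen, and N5 is its one other neighbour. N5-C3 breaks, so the cyano group leaves N5 and attaches to C2 through the new bond C2-C3. N5 attaches to that same carbon through the new bond N5-C2. Both new bonds end at C2, the carbon of carbon monoxide, which takes the place between N5 and C3. At the saddle point three of the four labelled atoms form a ring, and the other lies outside it. The product is one molecule holding all six non-hydrogen atoms of the two reactants, an amide in which C2 is the carbonyl carbon, bearing O1 by a double bond and N5 and C3 by single bonds. The geometries come from B3LYP-D3(BJ)/def2-SVP; the barriers, electronic energies in the gas phase, count from the separated molecules. 68.8 kcal/mol at M06-2X/def2-TZVP, 67.6 kcal/mol at ωB97M-V/def2-TZVP: this step's barrier moves by -1.2 kcal/mol between the two. Its class, 68 steps computed alike, has a median of +0.5 kcal/mol for that change, with eight of ten from -0.4 kcal/mol to +1.3 kcal/mol: this step lies under the lower end of that span. The class's median move is small, +0.5 kcal/mol, so it is the allowance that counts; the barrier at ωB97M-V/def2-TZVP of a next step computed alike is estimated by its barrier at M06-2X/def2-TZVP with the class's median added, give or take 0.9 kcal/mol: in the class itself that held for eight of ten or more of the steps. Taken as it is, this step's barrier at M06-2X/def2-TZVP misses the one at ωB97M-V/def2-TZVP by 1.2 kcal/mol; adding the median gives 69.3 kcal/mol and leaves 1.7 kcal/mol: outside the allowance; on this step the median added makes the miss larger, not smaller. This step is one of the 68 steps counted.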